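In `COC(=O)NCCCCCCCCNC(=O)c1ccc(-[c:7]2[n:5][n:2][c:9](C)[n:6][n:8]2)cc1.CO[CH:1]=[CH2:10]>>COC(=O)NCCCCCCCCNC(=O)c1ccc([C@@:7]23[N:5]=[N:2][C@@:9](C)([N:6]=[N:8]2)[C@H:1](OC)[CH2:10]3)cc1`, which of the two new carbon-carbon bonds is the shorter at the saddle point?

The reaction is a cycloaddition of an alkene to a tetrazine, as far as the bicycle that still holds nitrogen.

The six-membered ring of the substrate holds C7, N5, N2, C9, N6 and N8. C7 carries a benzene ring, and opposite it on that benzene ring stands an amide whose nitrogen is tied through an eight-carbon chain to a methyl carbamate. C9 carries a methyl group. In the methyl vinyl ether, C1 bears the methoxy group and C10 is the methylene end. Two bonds form: C7-C10 and C9-C1. C10-C1 falls to a single bond. In the product, N5-N2 and N6-N8 are double bonds, and C7 and C9 are joined by two nitrogen bridges and one two-carbon bridge. The two new bonds thus differ in their substituents at both ends, and the question is how the transition state treats them. The energies and geometries were produced by the neural network potential OrbMol v2. The potential was trained to match ωB97M-V/def2-TZVPD. A small network taught on like steps at the potential's target DFT level corrected both geometries and energies.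

C7-C10 in the transition structure, 2.00 Å, is shorter than C9-C1, 2.19 Å. For comparison, the product has C7-C10 of length 1.55 Å at the end of the path and C9-C1 measuring 1.56 Å at the product end of the path.

How far has each bond changed at the saddle point? GFN2-xTB supplied the Wiberg bond orders and the charges. The new bonds appear as C7-C10 with a bond order of 0.41 in the transition state and C9-C1 with a bond order of 0.26. The alkene unit has C10-C1 with a bond order of 1.43. Around C7 the ring shows C7-N5 with a bond order of 1.18 and C7-N8 with a bond order of 1.17. Around C9 it shows N2-C9 with a bond order of 1.24 and C9-N6 with a bond order of 1.24. The two nitrogen-nitrogen bonds appear as N5-N2 with a bond order of 1.54 and N6-N8 with a bond order of 1.56.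

Which partner gives electrons? The methyl vinyl ether has given up electron density at the transition state, and the substrate has taken up electron density at the transition state.

How high is the step, and where does it finish? The measure is gas-phase electronic energy, from the separate molecules. The calculation places the step at an activation barrier of 15.3 kcal/mol. It closes with a reaction energy of -17.0 kcal/mol between the isolated, relaxed molecules of the two sides. The path began from a single initial conformer.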